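`O=[C:9]1[CH2:6][CH:3]=[CH:8][CH2:2][O:7]1`

C6-C9 and C2-O7 are the bonds to break in `O=[C:9]1[CH2:6][CH:3]=[CH:8][CH2:2][O:7]1>>O=[C:9]=[O:7].[CH2:6]=[CH:3][CH:8]=[CH2:2]`, and no bond has to be made between atoms that stand apart. As drawn, from left to right, this step is a retro-hetero-Diels-Alder loss of carbon dioxide from a 3,6-dihydro-2-pyranone to a diene.

What is the reactant? It is the six-membered ring `O=[C:9]1[CH2:6][CH:3]=[CH:8][CH2:2][O:7]1`: C9 carries the carbonyl oxygen and is bonded to the ring oxygen O7 and to C6, C6 to C3, C3 by a double bond to C8, C8 to C2, and C2 to O7.

What does each fragment become? C9 leaves with its two oxygens as `O=[C:9]=[O:7]`, and O7-C9 rises to a double bond. The carbons C6, C3, C8 and C2 make up the diene `[CH2:6]=[CH:3][CH:8]=[CH2:2]`: C6-C3 and C8-C2 each rise to a double bond, and C3-C8 drops to a single bond.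

What sits at the reacting atoms? C6 and C2 each bear two hydrogens, C3 and C8 one each, and no other group stands on the ring.

Each barrier stands above the reactant at its lowest located minimum; the geometries are those optimised in the gas phase, and a solvent model enters by single-point energies on them; every barrier here is an electronic energy at B3LYP-D3(BJ)/def2-SVP. This step's barrier is 40.3 kcal/mol in the gas phase and 39.2 kcal/mol in a conductor-like polarizable continuum model of toluene, and the shift is -1.1 kcal/mol. Looking at all 493 counted steps of this class, the barrier shifts by a median of -1.2 kcal/mol, in eight of ten steps by -2.2 kcal/mol to -0.4 kcal/mol; this step, itself counted, lies within that span. Where a further step of this class comes in, to get the barrier in the conductor-like model of toluene, take 1.2 kcal/mol off the one in the gas phase, plus or minus 1.0 kcal/mol, the span's greatest distance from the median; such a margin leaves the continuum model's own error aside; the margin of this class is larger than half of its median shift (1.0 kcal/mol against 1.2 kcal/mol): in eight of ten counted steps the barrier shifts the same way, by -2.2 kcal/mol at one end and -0.4 kcal/mol at the other. On the present step 40.3 kcal/mol less 1.2 kcal/mol comes out at 39.1 kcal/mol, while the conductor-like model of toluene gives 39.2 kcal/mol, a distance of 0.1 kcal/mol, inside the margin; with nothing taken off the gap would be 1.1 kcal/mol.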